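`C=[C:9]([CH:6]=O)[CH2:3][O:2]N`

C3, O2, C6 and C9 are the four atoms of the ring in which the bonds change at the saddle point of this step: `C=[C:9]([CH:6]=O)[CH2:3][O:2]N>>C=[C:9]=[CH2:3].N[O:2][CH:6]=O`. In this step, as in every member of its class, a carbon-oxygen bond forms, a carbon-carbon bond breaks, a carbon-oxygen bond breaks and a carbon-carbon single bond becomes a double bond; the members are steps that start from one molecule, all from two public data sets and recomputed here. The class takes in which changing bonds share an atom and leaves out all else in a structure; in size the members go up to 10 non-hydrogen atoms.

What is the starting molecule? `C=[C:9]([CH:6]=O)[CH2:3][O:2]N` is a single open-chain molecule built around C9. That carbon carries a terminal methylene group through a double bond, the aldehyde carbon C6 and the methylene carbon C3. C6 bears one hydrogen and the carbonyl oxygen. C3 bears two hydrogens and O2, and O2 carries an amino group at the end of the chain.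

Which bonds change between these atoms? C6-O2 forms, joining the aldehyde carbon to the oxygen that carries the amino group. C9-C6 breaks, and C3-O2 breaks. C3-C9 rises to a double bond.

What is new in the products? One molecule gives two. The hydrocarbon `C=[C:9]=[CH2:3]` is allene, in which C9 now bears two double bonds, one to C3 and one to the methylene end, and C3 bears two hydrogens and its double bond to C9. The second product is `N[O:2][CH:6]=O`, in which C6 now bears O2 along with its hydrogen and carbonyl oxygen, and O2 links C6 to the amino group.

In this class one molecule passes through the saddle point; level, geometries and harmonic frequencies: B3LYP-D3(BJ)/def2-SVP; an ideal gas, 298.15 K, 1 atm; barriers count from the minimum at the reactant end of the path. The Gibbs free energy of activation is the electronic barrier plus the changes in zero-point energy and thermal enthalpy, plus the entropy term, which is minus the temperature times the change in entropy. This step's barrier is 68.3 kcal/mol in electronic energy and 66.6 kcal/mol in free energy: a correction of -1.7 kcal/mol. Counted over 325 of the class's steps, the correction has a median of -2.8 kcal/mol; the middle four fifths reach from -4.6 kcal/mol to -1.5 kcal/mol; the step told here lies inside that range. With 2.8 kcal/mol taken off, the electronic barrier met the barrier in free energy within 1.8 kcal/mol in at least four of five counted steps; the same serves for a further step of the class. Tried on this step: 68.3 kcal/mol with 2.8 kcal/mol taken off comes to 65.5 kcal/mol; the calculation gives 66.6 kcal/mol: 1.1 kcal/mol off, inside the margin.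

How often such an estimate holds was counted on some computed cases of the class; for further cases it may hold less often.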